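Which bonds have to be made and broken in `CCOC(=O)[C:4]([C:6](C)=[CH2:5])=[N+:1]=[N-:9]>>CCOC(=O)[C:4]1=[C:6](C)[CH2:5][N:9]=[N:1]1`? As drawn, from left to right, this step is a 1,5-electrocyclisation of a vinyldiazo compound to a 3H-pyrazole. The one new bond is C5-N9. No bond breaks outright: C5-C6 and N1-C4 drop to single bonds, and C6-C4 rises to a double bond. And N1-N9? That bond is drawn as a double bond on both sides of the arrow, so the drawing shows you no change in it.

Now look at what you start from. What is the reactant? It is an ethyl ester with everything of interest on one carbon. C4 carries three groups: the ester group, the diazo unit through N1, and the vinyl carbon C6. In the diazo unit as drawn, N1 has a formal positive charge and the terminal N9 a formal negative charge. C6 bears a methyl group and is double-bonded to C5, a methylene end with two hydrogens. Follow the connections and you get an open chain: N9, N1, C4, C6, C5. Where are its two ends? They are N9 and C5, and C5-N9 joins exactly those two, so a ring closes.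

What is new in the product? It has a five-membered ring of two nitrogens and three carbons, with the double bond between the carbons C4 and C6. Neither nitrogen has a formal charge in it. The ester group stays on C4 and the methyl group on C6, and C5 is now a ring methylene joined to N9.

The geometries come from B3LYP-D3(BJ)/def2-SVP; the barriers, electronic energies in the gas phase, count from the reactant at its lowest located minimum. The barrier of this step: 27.0 kcal/mol at B3LYP/def2-SVP; 26.7 kcal/mol at B3LYP-D3(BJ)/def2-SVP; the move, -0.3 kcal/mol. Over 61 steps of the class, computed alike, that change has a median of -0.3 kcal/mol; its middle eight tenths run from -0.7 kcal/mol to -0.1 kcal/mol: this step lies inside that span. A small median move, -0.3 kcal/mol: what counts on a next step of this class computed alike is the allowance, 0.4 kcal/mol around the barrier at B3LYP/def2-SVP with the median added: it held in eight of ten or more of these steps. On this step itself 27.0 kcal/mol with the median added gives 26.7 kcal/mol, 0.0 kcal/mol from the 26.7 kcal/mol at B3LYP-D3(BJ)/def2-SVP: within that allowance; without the median added the miss is 0.3 kcal/mol; this step is one of the 61 steps counted.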